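Start with the groups on the reacting atoms, as the drawing has them: `CO/[C:3](=[N:6]\C)[N-:1][N+:7]#[C:4]c1ccncc1>>CO[c:3]1[n:6](C)[c:4](-c2ccncc2)[n:7][n:1]1`. As drawn, from left to right, this step is a ring closure of an N-imidoyl nitrile imine to a 4H-1,2,4-triazole. What sits on these atoms in the open chain? C3 carries a methoxy group and is joined to N1 by a single bond and to N6 by a double bond. N6 carries a methyl group. N1 bears the formal negative charge and is bonded to N7, which bears the formal positive charge. N7 is triply bonded to C4, and C4 carries a pyridine ring. Count along the chain and you meet N6, C3, N1, N7 and C4: five atoms, with N6 and C4 as its two ends. Which bond has to form? C4-N6, and it closes a five-membered ring. What happens to the bonds already in the chain? C3-N6 drops to a single bond, N1-C3 rises to a double bond, and C4-N7 goes from triple to double. What is new in the product? The ring itself, with no formal charge on any of its atoms, and N6 now bonded to three carbons. Measured from the reactant at its lowest located minimum, the two barriers share one level, B3LYP-D3(BJ)/def2-SVP, which also gave geometries and harmonic frequencies; the gas counts as ideal, 1 atm, 298.15 K; in this class one molecule passes through the saddle point. The Gibbs free energy of activation is the electronic barrier plus the changes in zero-point energy and thermal enthalpy, plus the entropy term, which is minus the temperature times the change in entropy. For this step the calculation gives 5.4 kcal/mol in electronic energy and 5.8 kcal/mol in free energy: its correction is +0.4 kcal/mol. Taken alone the entropy term amounts to +1.3 kcal/mol; with one molecule, translation is kept and rotation nearly so, and what changes is vibration. The class is counted over 65 steps: their median correction is +0.6 kcal/mol, and four in five of them fall between 0.0 kcal/mol and +1.2 kcal/mol; the step told here lies inside that range. The class's lesson for a further step: electronic barrier plus 0.6 kcal/mol for the barrier in free energy; a margin of 0.6 kcal/mol covered at least four in five counted steps. Applied here the rule yields 6.0 kcal/mol, the calculation 5.8 kcal/mol; that leaves 0.2 kcal/mol, which is inside the margin.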